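Start with what the drawing itself allows: `CCC[C:9]#[N+:1][N-:3]/[C:7](OC)=[N:8]/C>>CCC[c:9]1[n:1][n:3][c:7](OC)[n:8]1C`. C9 carries a propyl group and is triple-bonded to N1. N1 is joined to N3, and N3 to C7. C7 carries a methoxy group and is double-bonded to N8, and N8 carries a methyl group. The formal charges stand on N1, positive, and on N3, negative. C9 and N8 are the two ends of this chain, and the product is a ring of five atoms. As drawn, from left to right, this step is a ring closure of an N-imidoyl nitrile imine to a 4H-1,2,4-triazole. The drawing names one new bond, C9-N8, and no bond that breaks.

That leaves a good deal unknown, and a careful reader will want each item separately. Bond orders are Wiberg bond orders in the IAO basis and charges are IAO charges, at B3LYP-D3(BJ)/def2-SVP. Is the structure located between the two ends a genuine saddle point? It has a single imaginary frequency of 218i cm-1. How close are the two ends of the new bond there? The optimised saddle point has C9-N8 at 2.46 Å at the transition state; for comparison, the path closes with C9-N8 at 1.39 Å at the product end of the path. How much bonding exists at that separation? The calculation shows a C9-N8 bond order of 0.18 at the transition state, and C9-N8 has covered 12% of the way to its product bond order. As for its place between reactant and product, the transition state is early. Does the path pause anywhere on the way? The path has a single stage.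

What of the bonds already present in the chain? At the same point the calculation has a C9-N1 bond order of 2.25 at the transition state, an N3-C7 bond order of 1.15 and a C7-N8 bond order of 1.63. Does charge shift at the two ends of the closing bond on the way to the saddle point? The calculation shows C9 with a charge of 0.08 e at the reactant end of the path and N8 with a charge of -0.42 e. Next to these stand C9 with a charge of 0.14 e at the transition state and N8 with a charge of -0.40 e.

Only now can the energy be asked for: how high is the climb? Energies are given in free energy (harmonic, 1 atm) at B3LYP-D3(BJ)/def2-TZVP//B3LYP-D3(BJ)/def2-SVP in the gas phase and a barrier is counted from the minimum at the reactant end of the path, unless something else is named. The calculation arrives at a 6.4 kcal/mol barrier in free energy (harmonic, 1 atm) above the minimum at the reactant end of the path at B3LYP-D3(BJ)/def2-TZVP//B3LYP-D3(BJ)/def2-SVP in the gas phase. And where does the step end? The step closes with a -44.4 kcal/mol reaction energy in free energy (harmonic, 1 atm) between the minima at the two ends of the path at B3LYP-D3(BJ)/def2-TZVP//B3LYP-D3(BJ)/def2-SVP in the gas phase. For steps of this kind the more reliable ωB97M-V/def2-TZVP puts the reaction energy about 10 kcal/mol lower than B3LYP-D3(BJ)/def2-TZVP does, which would make it about -54 kcal/mol in free energy for this step.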